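The question is how high the barrier of the step `C1c2c3[n-]c4c(c3cc(C)[n+]2[C@H]([N:2](C1)CCC[CH2:6][Br:7])C)cccc4>>C1Cc2[n+](c(cc3c2[n-]c2c3cccc2)C)[C@H]([N+:2]12[CH2:6]CCC2)C.[Br-:7]` lies and how long its two changing bonds are at the transition state.

The forecaster saw only the structures and the two bonds that change, and it saw no number of the calculation. What happens here is a displacement of bromide by an amine of the same chain, which closes a ring. C6 is the terminal carbon of the four-carbon chain on N2 and carries Br7. The product holds a new five-membered ring with a positively charged nitrogen, and bromide is a separate ion.

The forecaster reasoned that a neutral amine and a neutral alkyl halide must separate charge in the gas phase. It thought that this separation would make the step costly. The forecaster judged that the tether would help, since five-membered closure should carry a small penalty. The forecaster argued that the positively charged ring nitrogen would withdraw electron density from the lone pair of N2 and weaken it as a nucleophile. It reasoned that the indolide-type anion would feed electron density into the pyridinium and soften that withdrawal. It thought that the positive region could offer the emerging bromide electrostatic support. The forecaster concluded that these effects would roughly cancel and leave the barrier at the gas-phase cost of separating charge. The forecaster reasoned that charge separation would be poorly supported in the gas phase, so the departure of bromide should be late at the saddle point. It expected C6-Br7 to be clearly stretched there and N2-C6 to be somewhat beyond its final length.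

The energies and geometries stem from OrbMol v2 (a neural network potential). The measure is gas-phase electronic energy, from the minimum at the start of the path.

The calculation arrives at a barrier that comes to 29.7 kcal/mol. The blind guess of 23.0 kcal/mol for the barrier was 6.7 kcal/mol too low. The step comes with a -0.3 kcal/mol reaction energy between the minima at either end, the products staying together as an ion pair. The path was traced from a single starting conformer.

GFN2-xTB yielded the bond orders, of Wiberg's kind. The computed structure shows N2-C6 with a bond order of 0.35 at the saddle and C6-Br7 with a bond order of 0.53.

The optimised geometries show a C6-Br7 separation of 1.95 Å at the reactant end of the path and C6-Br7 measuring 2.54 Å in the transition structure. The forecast of 2.50 Å for C6-Br7 ended up 0.04 Å too short. For the bond to nitrogen, the same geometries show N2-C6 measuring 1.52 Å at the product end of the path and N2-C6 measuring 1.97 Å at the transition state. The guess of 2.03 Å for N2-C6 ended up 0.06 Å too long. The potential mimics ωB97M-V with def2-TZVPD.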